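In `Cl[C:1]1=[CH:8]C[CH:5]=[CH:6]1.c1ccc([C:9](c2ccccc2)=[S:7])cc1>>Cl[C:1]1=[CH:6][C@H:5]2C[C@@H:8]1[C:9](c1ccccc1)(c1ccccc1)[S:7]2`, a chlorine atom sits on C1, directly next to the diene terminus C8, and two phenyl groups sit on C9, the carbon of the carbon-sulfur double bond. As drawn, from left to right, this step is a hetero-Diels-Alder reaction of a diene with a thiocarbonyl compound. The diene is a chlorinated cyclopentadiene, a five-membered carbon ring with two double bonds and one methylene group. Its double bonds are C8-C1 and C6-C5, joined through the bond C1-C6, and the methylene group links the termini C5 and C8. C5, C6 and C8 each carry one hydrogen atom. The partner is thiobenzophenone, a thioketone in which C9 is double-bonded to the sulfur atom S7, and S7 carries no further substituent. The product is a single bridged bicycle, whose six-membered ring holds five carbon atoms and one sulfur atom and is spanned by a methylene bridge. Two bonds form. The new bond C8-C9 joins the terminus beside the chlorine-bearing carbon to the diphenyl-substituted carbon, and the new bond C5-S7 joins the other terminus to sulfur. C8-C1 drops to a single bond, C6-C5 drops to a single bond, and C9-S7 drops to a single bond. C1-C6 rises to a double bond. In the product, C5 and C8 are the bridgeheads, both of them stereocentres with the configuration as drawn. Both levels are run on one set of geometries, from B3LYP-D3(BJ)/def2-SVP; the energies are electronic, in the gas phase; by reaction energy is meant the difference between the separate, relaxed molecules of the two sides. This step's reaction energy reads -21.0 kcal/mol at B3LYP-D3(BJ)/def2-SVP and -14.6 kcal/mol at B3LYP-D3(BJ)/def2-TZVP: the reaction energy shifts by +6.4 kcal/mol. Within the class, over 160 counted steps, the median shift is +5.4 kcal/mol and eight of ten fall between +4.4 kcal/mol and +6.3 kcal/mol; among those counted, this step lies over that span. For a further step of this class, add 5.4 kcal/mol to the value at B3LYP-D3(BJ)/def2-SVP, and the result estimates that step's reaction energy at B3LYP-D3(BJ)/def2-TZVP, give or take 1.0 kcal/mol, as far as that span reaches from the median; such a margin covers the move from one level to the other and says nothing of the error left at the second. For this step the rule yields -21.0 kcal/mol plus 5.4 kcal/mol, that is -15.6 kcal/mol, against -14.6 kcal/mol at B3LYP-D3(BJ)/def2-TZVP; the two values lie 1.0 kcal/mol apart, inside the margin; taken over unchanged, the value at B3LYP-D3(BJ)/def2-SVP would lie 6.4 kcal/mol from the one at B3LYP-D3(BJ)/def2-TZVP; since the margin is the span's longer side, a step beyond the end nearer the median can still lie inside it. B3LYP-D3(BJ)/def2-TZVP puts this step's reaction energy too high: on the same geometries ωB97M-V/def2-TZVP gives -24.8 kcal/mol.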